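The forecaster saw the structures and the bonds that change, and it saw no number of the calculation. The structures are these: `c1cc(ccc1F)C(=O)N[C@H]1[C@@H]([N:9](C)Cc2c3ccccc3[nH]c2)CCCC1.C=C[CH2:1][Br:5]>>C=C[CH2:1][N@@+:9](C)(Cc1c[nH]c2ccccc12)[C@H]1CCCC[C@H]1NC(=O)c1ccc(F)cc1.[Br-:5]`. N9 carries a methyl group, a methylene group joined to the indole, and a carbon of the cyclohexane ring. The neighbouring ring carbon bears the amide group. C1 is the methylene carbon of the allyl bromide and carries Br5. The bond N9-C1 forms and the bond C1-Br5 breaks. The change drawn is a substitution of halide by a tertiary amine.

What should one have to know about this step? The forecaster reasoned that separating charge from neutral molecules would be costly. That cost should leave the carbon-bromine bond strongly stretched at the transition state. It should also leave the new bond from N9 to C1 fairly advanced. The forecaster argued that the groups on N9 would obstruct the approach to C1. They should keep that new bond somewhat long. For the barrier, the forecaster expected the vinyl group next to C1 and bromide as a leaving group to help. The amine nitrogen with its three alkyl-type substituents should help too. The forecaster reasoned that the amide hydrogen could reach the departing bromide and offset much of the penalty for separating charge. Bringing two molecules together should also cost free energy. The forecaster reasoned that this cost would come on top of the electronic barrier.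

What has to be known now is what the calculation holds. Energies and geometries were obtained with the neural network potential OrbMol v2. Energies are gas-phase free energy (low modes treated after Grimme, 298 K, 1 atm), measured from the isolated molecules, save where noted.

Take the breaking bond. What is its length in the reactant? The computation gives C1-Br5 at 1.96 Å at the reactant end. Next comes C1-Br5 measuring 2.59 Å in the transition state. The guess of 2.50 Å for C1-Br5 is 0.09 Å shorter than the calculated value.

And the forming bond? The computed structure shows an N9-C1 separation of 2.03 Å at the transition state. The guess of 2.10 Å for N9-C1 is 0.07 Å longer than the calculated value. Beside it stands N9-C1 measuring 1.54 Å at the product end of the path.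

How straight is the line through the three reacting atoms? The computed geometry shows an angle N9-C1-Br5 of 162° at the saddle.

Lengths alone leave open what each bond amounts to. Charges and Wiberg bond orders are those of GFN2-xTB. Two numbers answer for that one picture: an N9-C1 bond order of 0.35 in the transition structure and a C1-Br5 bond order of 0.43.

Which way has charge gone between the two molecules? The substrate has given up charge at the transition state, and the allyl bromide has taken up charge at the transition state.

One question remains: how high is the saddle point? The step has a barrier of 36.1 kcal/mol. The blind guess of 25.0 kcal/mol for the barrier lies 11.1 kcal/mol under the calculated value. The path began from one starting conformer. The potential approximates ωB97M-V/def2-TZVPD.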